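Before any number is trusted, what do the drawings themselves establish? The step as drawn is `CC(=O)[C:6](C)=[N+:7]=[N-:5].c1coc([C:8]#[CH:1])n1>>CC(=O)[C@@:6]1(C)[N:7]=[N:5][CH:1]=[C:8]1c1ncco1`. On the left, C6 is the diazo carbon; it carries a methyl group and an acetyl group, whose carbonyl carbon is bonded directly to it. N7 and N5 continue the chain from C6, with a formal positive charge on N7 and a formal negative charge on the end atom N5. In the other molecule, C1 carries a hydrogen, and C8 carries a five-membered ring holding one oxygen and one nitrogen, attached through the carbon between those two atoms.

On the right, C6-C8 and N5-C1 are new bonds, and a five-membered ring closes through C6, N7, N5, C1 and C8. C6-N7 drops to a single bond. C8-C1 is drawn triple on the left and double on the right.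

As drawn, from left to right, this step is a 1,3-dipolar cycloaddition of a diazo compound to an alkyne.

What do the drawings leave open? How high is the barrier, how large is the reaction energy, and how far do those two numbers differ from one level to another? A prior question comes first: where were the structures found? The saddle point and the minima on both sides were optimised at B3LYP-D3(BJ)/def2-SVP, and every other level here is a single point on those geometries. At the saddle point the reacting atoms form a ring of five atoms, and the non-reacting carbonyl group on C6 is s-trans, its oxygen on the side of its bond to C6 away from the double bond C6-N7.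

Now the energies, and first their terms. The setting, unless another is named: electronic energy, B3LYP-D3(BJ)/def2-SVP, the gas phase, with a barrier measured from the separated molecules. The calculation arrives at a barrier of 10.7 kcal/mol at B3LYP-D3(BJ)/def2-SVP in the gas phase, in electronic energy, above the separated molecules. For the two sides, it gives a -51.7 kcal/mol reaction energy at B3LYP-D3(BJ)/def2-SVP in the gas phase, in electronic energy, between the separate, relaxed molecules of the two sides.

What happens to these numbers with the larger name attached, B3LYP-D3(BJ)/def2-TZVP? That single point yields a barrier of 14.5 kcal/mol at B3LYP-D3(BJ)/def2-TZVP//B3LYP-D3(BJ)/def2-SVP in the gas phase, in electronic energy, above the separated molecules. Going from B3LYP-D3(BJ)/def2-SVP to B3LYP-D3(BJ)/def2-TZVP//B3LYP-D3(BJ)/def2-SVP, in electronic energy in the gas phase, raises the barrier, counted from the separated molecules, by 3.8 kcal/mol. The two sides then stand at a -45.4 kcal/mol reaction energy at B3LYP-D3(BJ)/def2-TZVP//B3LYP-D3(BJ)/def2-SVP in the gas phase, in electronic energy, between the separate, relaxed molecules of the two sides.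

What does a different functional report, taken with each basis set in turn? The first case brings a barrier of 13.5 kcal/mol at ωB97X-D/def2-SVP//B3LYP-D3(BJ)/def2-SVP in the gas phase, in electronic energy, above the separated molecules. Going from B3LYP-D3(BJ)/def2-SVP to ωB97X-D/def2-SVP//B3LYP-D3(BJ)/def2-SVP, in electronic energy in the gas phase, raises the barrier, counted from the separated molecules, by 2.8 kcal/mol. Its figure for the two sides is a -58.1 kcal/mol reaction energy at ωB97X-D/def2-SVP//B3LYP-D3(BJ)/def2-SVP in the gas phase, in electronic energy, between the separate, relaxed molecules of the two sides. The second case brings a barrier of 17.5 kcal/mol at ωB97X-D/def2-TZVP//B3LYP-D3(BJ)/def2-SVP in the gas phase, in electronic energy, above the separated molecules. Going from B3LYP-D3(BJ)/def2-SVP to ωB97X-D/def2-TZVP//B3LYP-D3(BJ)/def2-SVP, in electronic energy in the gas phase, raises the barrier, counted from the separated molecules, by 6.8 kcal/mol. For the two sides there is a -51.9 kcal/mol reaction energy at ωB97X-D/def2-TZVP//B3LYP-D3(BJ)/def2-SVP in the gas phase, in electronic energy, between the separate, relaxed molecules of the two sides.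

One name remains to be checked, M06-2X/def2-TZVP. Its single point comes to a barrier of 16.8 kcal/mol at M06-2X/def2-TZVP//B3LYP-D3(BJ)/def2-SVP in the gas phase, in electronic energy, above the separated molecules. Going from B3LYP-D3(BJ)/def2-SVP to M06-2X/def2-TZVP//B3LYP-D3(BJ)/def2-SVP, in electronic energy in the gas phase, raises the barrier, counted from the separated molecules, by 6.1 kcal/mol. The last figure for the two sides is a -49.1 kcal/mol reaction energy at M06-2X/def2-TZVP//B3LYP-D3(BJ)/def2-SVP in the gas phase, in electronic energy, between the separate, relaxed molecules of the two sides.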